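Let us put both reactants on the board and read what sits where. The methyl member is `[H]/N=[C:1](\[C:3](C)=[CH:7]/N)[CH:4](C)C` and the hydrogen member is `[H]/N=[C:1](\[C:3](C)=[CH:7]/N)[CH2:4]C`. In each, C1 is the imine carbon, C3 carries a methyl group, and C7 carries the amino group. C4 hangs on C1. The one change between the two members is the group on C4: in the methyl member C4 bears two methyl groups, in the hydrogen member one methyl group and one hydrogen in place of the other. That position is a reacting atom itself. Written out for the methyl member, the step is `[H]/N=[C:1](\[C:3](C)=[CH:7]/N)[CH:4](C)C>>C[C:3](=[C:1]=N)[CH:7](N)[CH:4](C)C`. C4-C1 breaks and C4-C7 forms, and the four atoms C1, C3, C7 and C4 make up the ring of the transition state. In the product C4 is bonded to C7.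

What would one say from the structures alone? The forecaster reasoned that the migrating carbon would have to bridge C1 and C7 with its old bond largely given up before the new one is made. It reasoned that C4 would then carry radical-like or cation-like character. The forecaster argued that a carbon with a further alkyl group should carry that character better. It also thought that the bond from C1 to the branched carbon should cost less to stretch. The forecaster judged that the branched group would sit less comfortably in the bridging arrangement but that the electronic gain should count for more. The forecaster concluded that the methyl member would have the lower barrier, by a moderate gap.

Now we need energies, and a convention for them: unless something else is named, an energy here is an electronic energy at B3LYP-D3/TZVP in the gas phase, and a barrier is counted from the reactant as the data set optimised it on its own. The energies are the RGD1 data set's own, at B3LYP-D3/TZVP; the set assigned each saddle point to its reaction with a trained classifier and reports no path followed from any of them at a DFT level; bond orders and charges are ours, at B3LYP-D3(BJ)/def2-SVP on the data set's geometries.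

On the two barriers: the blind forecast that the methyl member would have the lower barrier holds: the barrier in electronic energy at B3LYP-D3/TZVP in the gas phase (above the reactant as the data set optimised it on its own) for the hydrogen member, 97.1 kcal/mol, is higher than that for the methyl member, 90.4 kcal/mol. The calculation gives the difference directly: the barrier in electronic energy at B3LYP-D3/TZVP in the gas phase (above the reactant as the data set optimised it on its own) of the methyl member lies 6.7 kcal/mol below that of the hydrogen member. On the size of that gap: the blind forecast of 4.0 kcal/mol for the gap by which the methyl member would lie below the other, both barriers taken in electronic energy at B3LYP-D3/TZVP in the gas phase (above the reactant as the data set optimised it on its own), came out 2.7 kcal/mol too small.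

Next we look at each saddle point. The change stands on C4, and the bond we ask about at once is the one that C4 gives up. The calculation finds that C4-C1 at the transition state of the methyl member, 2.04 Å, is longer than that bond at the transition state of the hydrogen member, 2.00 Å. Then the new bond to C7: C4-C7 at the transition state of the methyl member, 2.33 Å, is longer than that bond at the transition state of the hydrogen member, 2.28 Å. Within one picture, C4-C7 at the transition state of the methyl member, 2.33 Å, is longer than C4-C1, 2.04 Å, and C4-C1 at the transition state of the hydrogen member, 2.00 Å, is shorter than C4-C7, 2.28 Å.

For how the bonds share the change we need one more convention: the bond orders are of Wiberg's kind, in the IAO basis, at B3LYP-D3(BJ)/def2-SVP on the data set's geometries. By that count, the transition state is central in both members, and the two members are about the same in the mean share of their change in bond order that the two forming and breaking bonds have made and the synchronicity, all at the transition state.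

What remains is the product side, where the calculation finds that the reaction energy in electronic energy at B3LYP-D3/TZVP in the gas phase (between the molecules of the two sides, each as the data set optimised it on its own) for the hydrogen member, 21.3 kcal/mol, is higher than that for the methyl member, 16.2 kcal/mol.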